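The question asks how the step `CC(C)/[CH:4]=[N+:1]1/CCC(=O)[N-:8]1.C[N:2]=[CH2:9]>>CC(C)[C@H:4]1[N:1]2CCC(=O)[N:8]2[CH2:9][N:2]1C` runs from its reactant end to its product end, where its transition state lies and how high its barrier is.

Start with the groups on the reacting atoms. In the dipole, C4 carries an isopropyl group and one hydrogen and is drawn with a double bond to N1, which bears the positive charge. N8, the negative end, is bonded to N1 and to a carbonyl carbon. The ring of the dipole has five members, with two methylene groups in it. The partner imine has a methyl group on N2, and C9 is a methylene end.

As drawn, from left to right, this step is a 1,3-dipolar cycloaddition of an azomethine imine to an imine.

Two bonds form, C4-N2 and N8-C9. C4-N1 drops to a single bond, and N2-C9 drops to a single bond. The new ring runs through C4, N1, N8, C9 and N2, with N2 keeping its methyl group and C4 its isopropyl group. As drawn, N1 gives up its positive charge and N8 its negative charge, so the product carries no formal charge. The transition state of this path has the exo shape. The drawn structures leave open where that transition state lies and how high the barrier is.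

For the energies, unless something else is named, barriers are counted from the complex of the two partners and given in electronic energy, in the gas phase, at B3LYP-D3(BJ)/def2-SVP. For the bonds, the charges are IAO charges and the bond orders are of Wiberg's kind, in the IAO basis.

The atoms to watch are C4 with N2, and N8 with C9. The point at 25% of the stretch of the path in which the bonds change has an electronic energy at B3LYP-D3(BJ)/def2-SVP in the gas phase of 14.9 kcal/mol above the complex of the two partners, with 2.44 Å for C4-N2 (bond order 0.12), 2.39 Å for N8-C9 (0.13).

Where does the transition state lie? The transition state lies at 56% of the stretch of the path in which the bonds change.

How high is the barrier? The calculation gives a barrier of 23.7 kcal/mol at B3LYP-D3(BJ)/def2-SVP in the gas phase, in electronic energy, above the complex of the two partners. Beside it stands a barrier of 24.4 kcal/mol at ωB97M-V/def2-TZVP//B3LYP-D3(BJ)/def2-SVP in the gas phase, in electronic energy, above the complex of the two partners.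

How far have the bond changes come at the transition state? Judged by how far the bond changes have come at the transition state, 45% on average (under 40% early, over 60% late), the transition state is central; the per cent of the stretch says where it lies on the way, which is another measure. Along the path the bonds change in one stage.

The bonds to look at next are again C4-N2 and N8-C9. The point at 99% of the stretch of the path in which the bonds change has an electronic energy at B3LYP-D3(BJ)/def2-SVP in the gas phase of 3.7 kcal/mol below the complex of the two partners, with 1.53 Å for C4-N2 (bond order 0.94), 1.51 Å for N8-C9 (0.93). The path goes on beyond the point at 99% of that stretch: the energy there is still 15.1 kcal/mol above the minimum at the product end of the path. The step as a whole has a -18.8 kcal/mol reaction energy at B3LYP-D3(BJ)/def2-SVP in the gas phase, in electronic energy, between the minima at the two ends of the path.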